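`C[C:8](C)=[C:9]=O.c1csc([C:5]#[CH:7])c1`

Two methyl groups on C8 and a thiophene ring on C5 are the groups that stand at the reacting atoms in `C[C:8](C)=[C:9]=O.c1csc([C:5]#[CH:7])c1>>C[C:8]1(C)[C:9](=O)[CH:7]=[C:5]1c1cccs1`. The step drawn here, read from left to right, is a [2+2] cycloaddition of a ketene with an alkyne to a cyclobutenone.

The ketene is `C[C:8](C)=[C:9]=O`. Its chain of three heavy atoms runs from C8 through C9 to the oxygen, with a double bond on each side of C9. C8 carries the two methyl groups, and C9 carries no substituent at all: its only neighbours are C8 and the oxygen. The alkyne is `[CH:7]#[C:5]c1cccs1`. Its triple bond joins C5 and C7. C7 is the terminal carbon and bears one hydrogen. C5 bears the thiophene ring, attached through the ring carbon next to sulfur. That ring holds four carbons and one sulfur, and none of its atoms carries a label.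

Two bonds form, C8-C5 and C9-C7. Each joins a ketene carbon to an alkyne carbon: the carbon with the methyl groups bonds to the carbon with the thiophene ring, and the carbon with the oxygen bonds to the carbon with the hydrogen. C8-C9 drops to a single bond.

New in `C[C:8]1(C)[C:9](=O)[CH:7]=[C:5]1c1cccs1` is a four-membered ring of C8, C9, C7 and C5, with C7-C5 drawn as its double bond. C8 is now a ring carbon with both methyl groups, C9 a ring carbonyl carbon, C7 a ring carbon with its hydrogen, and C5 a ring carbon with the thiophene substituent.

Electronic energies in the gas phase, barriers from the separated molecules; both levels on geometries from B3LYP-D3(BJ)/def2-SVP. This step's barrier is 20.5 kcal/mol at B3LYP/def2-SVP and 13.8 kcal/mol at B3LYP-D3(BJ)/def2-SVP: it moves by -6.7 kcal/mol. That move has a median of -6.3 kcal/mol in its class (70 steps computed alike) and runs from -8.0 kcal/mol to -4.7 kcal/mol in eight of ten: this step lies inside that span. The barrier at B3LYP/def2-SVP with the class's median added came within 1.7 kcal/mol of the barrier at B3LYP-D3(BJ)/def2-SVP in eight of ten or more of these steps: allow for as much on a next step of the class. For this step the sum is 14.2 kcal/mol and the barrier at B3LYP-D3(BJ)/def2-SVP 13.8 kcal/mol: 0.4 kcal/mol apart, within the allowance; without the median added the miss is 6.7 kcal/mol; this step is itself among the 70 steps counted.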